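As drawn in `CC(=O)c1ccc(/[CH:3]=[CH:9]/[CH2:6][SiH3:8])cc1>>CC(=O)c1ccc([C@@H:3]([CH:9]=[CH2:6])[SiH3:8])cc1`, a silyl group, silicon Si8 with three hydrogens, sits on the methylene carbon C6, and a substituted benzene ring sits on the alkene carbon C3. The step drawn here, read from left to right, is a 1,3-silyl shift of an allylsilane. The two molecules are isomers. The reactant is a trans alkene: its chain starts at the ring, runs through C3 and C9 to C6, and ends at Si8. C3 and C9 each carry one hydrogen, and C6 carries two. C9 lies between the two other reacting carbons and bears no substituent beyond its hydrogen. The six-membered ring has two substituents in para relation, the chain on one side and an acetyl group on the other. The acetyl group is a carbonyl carbon bearing a methyl group. No bond of the ring or of the acetyl group changes, and every hydrogen stays on its atom. Four bonds among the labelled atoms change. Si8-C6 breaks, and a new bond, Si8-C3, forms. C9-C3 drops to a single bond, and C6-C9 rises to a double bond. The carbons C3, C9 and C6 remain one chain, and no carbon-carbon bond forms or breaks. The product, `[CH2:6]=[CH:9][C@@H:3]([SiH3:8])c1ccc(C(C)=O)cc1`, has a terminal vinyl group made of C9 and C6, and C3 now bears the ring, one hydrogen, the silyl group and that vinyl group. These four different groups make C3 a stereocentre, drawn as one configuration. Counted from the reactant at its lowest located minimum; in this class one molecule passes through the saddle point; all at B3LYP-D3(BJ)/def2-SVP in the gas phase, the geometries and harmonic frequencies too. Added here is the change in zero-point energy, the energy that a molecule's vibrations keep even at absolute zero. A correction of -1.0 kcal/mol leads from 47.1 kcal/mol in electronic energy to 46.1 kcal/mol with zero-point energy. Over 145 counted reactions of the class: a median of -1.1 kcal/mol, -1.3 kcal/mol to -0.9 kcal/mol for four in five. A margin of 0.2 kcal/mol around the electronic barrier less 1.1 kcal/mol took in at least four in five of these reactions: keep it for a further reaction. 47.1 kcal/mol less 1.1 kcal/mol leaves 46.0 kcal/mol; computed: 46.1 kcal/mol; the gap, 0.1 kcal/mol, lies inside the margin.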